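The bonds to make in `CC(=O)[C:8]#[N+:1][S-:4].C[C:3](c1cccs1)=[O:7]>>CC(=O)[C:8]1=[N:1][S:4][C@@:3](C)(c2cccs2)[O:7]1` are C8-O7 and S4-C3. Nothing has to break outright. O7-C3 drops to a single bond, and C8-N1 goes from a triple bond as drawn to a double bond. The step drawn here, read from left to right, is a 1,3-dipolar cycloaddition of a nitrile sulfide to a carbonyl group.

Look at what each partner brings. `CC(=O)[C:8]#[N+:1][S-:4]` is a short chain: an acetyl group on C8, then C8 joined to N1, then N1 joined to S4, with the plus charge drawn on N1 and the minus charge on S4. `C[C:3](=[O:7])c1cccs1` is a methyl ketone: C3 carries a methyl group, a thiophene ring joined through its carbon next to sulfur, and O7 as the carbonyl oxygen. As drawn, S4 goes to C3 and O7 goes to C8, so the chain closes onto both atoms of the carbonyl group. The product `CC(=O)[C:8]1=[N:1][S:4][C@@:3](C)(c2cccs2)[O:7]1` holds a new five-membered ring. Walking round that ring, one meets C8, N1, S4, C3 and O7. The formal charges on N1 and S4 are gone in the product, and C3 now carries four different groups: the methyl group, the thiophene ring, S4 and O7.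

Three things are open for a chemist who wants a number for this step. How high is the barrier? From which starting point is it counted? How far does the figure move when another method prices the same structures?

The setting, unless another is named: electronic energy, ωB97M-V/def2-TZVP//B3LYP-D3(BJ)/def2-SVP, the gas phase, with a barrier measured from the separated molecules. For this step the calculation finds a barrier that comes to 7.4 kcal/mol in electronic energy above the separated molecules at ωB97M-V/def2-TZVP//B3LYP-D3(BJ)/def2-SVP in the gas phase.

The two partners also form a complex at the start of the path, and that minimum is a second place to count from. The same saddle point carries a barrier that comes to 15.9 kcal/mol in electronic energy above the complex of the two partners at ωB97M-V/def2-TZVP//B3LYP-D3(BJ)/def2-SVP in the gas phase. How far apart do the two starting points lie with the method that made the geometries? Counted from the complex of the two partners the barrier in electronic energy at B3LYP-D3(BJ)/def2-SVP in the gas phase is 11.6 kcal/mol higher than counted from the separated molecules. The depth of the complex is no sharp number here: in a double-zeta basis close partners borrow each other's basis functions, and that lowers both the complex and the transition state by a few kcal/mol against the separated molecules.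

Now to the method. The structures stay, and only the energy recipe applied to them changes. With the saddle point and the minima on both sides kept as optimised at B3LYP-D3(BJ)/def2-SVP, the barrier in electronic energy above the separated molecules in the gas phase comes to 2.8 kcal/mol at B3LYP-D3(BJ)/def2-SVP, 13.3 kcal/mol at B3LYP/6-31G(d), 5.9 kcal/mol at PBE0-D3(BJ)/def2-TZVP, 7.1 kcal/mol at ωB97X-D/def2-SVP and 7.4 kcal/mol at ωB97M-V/def2-TZVP. Three of those figures can be set against the method that produced the geometries. From B3LYP-D3(BJ)/def2-SVP to B3LYP/6-31G(d)//B3LYP-D3(BJ)/def2-SVP the barrier, counted from the separated molecules, rises by 10.5 kcal/mol; both barriers are in electronic energy in the gas phase. Likewise, from B3LYP-D3(BJ)/def2-SVP to PBE0-D3(BJ)/def2-TZVP//B3LYP-D3(BJ)/def2-SVP the barrier, counted from the separated molecules, rises by 3.1 kcal/mol; both barriers are in electronic energy in the gas phase. Likewise again, from B3LYP-D3(BJ)/def2-SVP to ωB97X-D/def2-SVP//B3LYP-D3(BJ)/def2-SVP the barrier, counted from the separated molecules, rises by 4.3 kcal/mol; both barriers are in electronic energy in the gas phase.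

Where does the step lead? The step has a -13.2 kcal/mol reaction energy in electronic energy between the minima at the two ends of the path at B3LYP-D3(BJ)/def2-SVP in the gas phase. The step shows a -24.6 kcal/mol reaction energy in electronic energy between the minima at the two ends of the path at ωB97M-V/def2-TZVP//B3LYP-D3(BJ)/def2-SVP in the gas phase.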